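Two bonds have to be made in `C=C[C:7]#[N+:2][O-:6].CN(C)[C:5]#[C:3]C>>C=C[c:7]1[n:2][o:6][c:3](C)[c:5]1N(C)C`: C7-C5 and O6-C3. As drawn, from left to right, this step is a 1,3-dipolar cycloaddition of a nitrile oxide to an alkyne. The nitrile oxide is a three-atom chain of C7, N2 and O6. C7 carries a vinyl group and is triply bonded to N2, N2 bears the formal positive charge, and O6, singly bonded to N2, bears the formal negative charge. The alkyne offers C5 and C3, joined by its triple bond, with a dimethylamino group on C5 and a methyl group on C3. Neither alkyne carbon carries a hydrogen. C7-C5 joins the nitrile carbon to the amino-bearing end of the alkyne, and O6-C3 joins the oxygen to the methyl-bearing end. C7-N2 and C5-C3 each drop from a triple to a double bond. The two new bonds close a five-membered ring of C7, N2, O6, C3 and C5, and the formal charges on N2 and O6 are gone. In this ring C7, C5 and C3 each carry one substituent, while N2 and O6 carry none. Counted from the complex of the two partners: electronic energies, gas phase, geometries from B3LYP-D3(BJ)/def2-SVP throughout. This step's barrier is 24.5 kcal/mol at B3LYP-D3(BJ)/def2-SVP and 27.5 kcal/mol at ωB97M-V/def2-TZVP: it moves by +3.0 kcal/mol. Its class, 37 steps computed alike, has a median of +2.8 kcal/mol for that change, with eight of ten from +1.6 kcal/mol to +4.6 kcal/mol: this step lies inside that span. Take what B3LYP-D3(BJ)/def2-SVP gives for the barrier of a next step computed alike, add the class's median, and the result estimates the ωB97M-V/def2-TZVP barrier within an allowance of 1.8 kcal/mol: the sum lay that near in eight of ten or more of the steps counted. By themselves this step's two barriers differ by 3.0 kcal/mol; after the median is added the sum, 27.3 kcal/mol, stands 0.2 kcal/mol away, within the allowance. The 37 steps counted include this step.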